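`C[C:7](=[CH2:2])[C:8](F)=[CH2:5].C[CH:1]=[O:4]>>C[C:7]1=[C:8](F)[CH2:5][C@H:1](C)[O:4][CH2:2]1`

`C[C:7](=[CH2:2])[C:8](F)=[CH2:5].COC(=O)[CH:1]=[O:4]>>COC(=O)[C@@H:1]1[CH2:5][C:8](F)=[C:7](C)[CH2:2][O:4]1`

Read from left to right, both reactions drawn here are of one class: each is a hetero-Diels-Alder reaction of a diene with a heterodienophile.

One group separates the two reactions: the methyl member has a methyl group where the methoxycarbonyl member has a methoxycarbonyl group. The diene is common to both. It is a butadiene chain running C2, C7, C8, C5, with double bonds between C2 and C7 and between C8 and C5; C7 bears a methyl group and C8 a fluorine atom. The heterodienophile of the methyl member is acetaldehyde, and that of the methoxycarbonyl member is methyl glyoxylate, each with its aldehyde carbon C1 double-bonded to oxygen O4. In both reactions two bonds form: C5-C1 forms between a methylene end of the diene and the aldehyde carbon, and C2-O4 forms between the other methylene end and the aldehyde oxygen. No bond is severed. C1-O4 drops to a single bond, C5-C8 drops to a single bond, C7-C2 drops to a single bond, and C8-C7 rises to a double bond. The varied group sits directly on C1, an atom that gains a bond. Each product is a dihydropyran, a six-membered ring running O4, C1, C5, C8, C7, C2, with its double bond between C7 and C8. Fluorine stays on C8 and methyl on C7, and C1 is a stereocentre bearing hydrogen and the varied group.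

Gaps of 1.0 kcal/mol or less are left uncalled; both levels use one set of geometries, optimised at B3LYP-D3(BJ)/def2-SVP; electronic energy and the gas phase apply to every barrier here; the zero of both barriers is the separated molecules.

The methyl member's barrier stands at 20.3 kcal/mol and the methoxycarbonyl member's at 10.3 kcal/mol at B3LYP-D3(BJ)/def2-SVP: the methoxycarbonyl member has the lower barrier, by 10.0 kcal/mol.

At ωB97M-V/def2-TZVP the barrier is 26.0 kcal/mol for the methyl member and 16.9 kcal/mol for the methoxycarbonyl member: the two lie 9.1 kcal/mol apart, and the methoxycarbonyl member has the lower barrier.

The change from B3LYP-D3(BJ)/def2-SVP to ωB97M-V/def2-TZVP moves the methyl member's barrier by +5.7 kcal/mol and the methoxycarbonyl member's by +6.6 kcal/mol; the methoxycarbonyl member's barrier less the methyl member's makes a gap of -10.0 kcal/mol before the change and of -9.1 kcal/mol after, a move of 0.9 kcal/mol.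

Taking the counted pairs of the class together, 509 pairs of 516 reactions, 5.1 kcal/mol is the median size of a barrier's move and 0.5 kcal/mol that of a gap's; eight of ten gaps move by 0.9 kcal/mol or less; counted over the 357 pairs whose gap is called at B3LYP-D3(BJ)/def2-SVP: the same order at ωB97M-V/def2-TZVP in 331, the other order in 1, too close to call in 25; the count takes in this pair too.

Where a further pair of the class comes in, take the gap at B3LYP-D3(BJ)/def2-SVP as the estimate of the gap at ωB97M-V/def2-TZVP, usually to within 0.9 kcal/mol; against a gap's 0.5 kcal/mol, a barrier's own median move is 5.1 kcal/mol: twice as much or more; what is counted is what the change of level does to a pair's gap, not the error of either level.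

For this pair the gap's move is 0.9 kcal/mol: within the 0.9 kcal/mol that covers eight cases of ten; the pair's order holds: the methoxycarbonyl member has the lower barrier at B3LYP-D3(BJ)/def2-SVP and at ωB97M-V/def2-TZVP.

How often such an estimate holds was counted on some computed cases of the class; for further cases it may hold less often.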